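`C[C:8](C)=[N+:6]=[N-:1].FC(F)(F)[C:4]#[N:5]`

Two bonds have to be made, C8-C4 and N1-N5, and none breaks outright in `C[C:8](C)=[N+:6]=[N-:1].FC(F)(F)[C:4]#[N:5]>>C[C:8]1(C)[N:6]=[N:1][N:5]=[C:4]1C(F)(F)F`. As drawn, from left to right, this step is a 1,3-dipolar cycloaddition of a diazo compound to a nitrile.

The diazo compound is `C[C:8](C)=[N+:6]=[N-:1]`. Its reacting chain runs C8, N6, N1: three atoms in a row, joined by two drawn double bonds. C8 is the carbon end of that chain and carries two methyl groups and no hydrogen. N6, in the middle, has the formal positive charge, and N1, at the other end, has the formal negative charge.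

The nitrile is trifluoroacetonitrile, `FC(F)(F)[C:4]#[N:5]`. Its two reacting atoms are C4 and N5, joined by a triple bond. C4 carries the trifluoromethyl group, and N5 is the terminal atom of the molecule, with no other substituent. The methyl groups and the trifluoromethyl group are drawn the same on both sides of the arrow, and both molecules end up whole in one product, with nothing leaving.

The pairing of the ends is fixed by the drawn product, `C[C:8]1(C)[N:6]=[N:1][N:5]=[C:4]1C(F)(F)F`: C8 joins C4, and N1 joins N5. New in it is a five-membered ring of two carbons and three nitrogens, in the sequence C8, N6, N1, N5, C4. C8-N6 drops to a single bond, and C8 now bears its two methyl groups and two single ring bonds. C4 bears the trifluoromethyl group and is joined to N5 by a double bond. N6-N1 is drawn double on both sides. The product carries no formal charges.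

Barriers from the separated molecules, in electronic energy, in the gas phase, on geometries optimised at B3LYP-D3(BJ)/def2-SVP. 10.7 kcal/mol at B3LYP/def2-SVP, 3.9 kcal/mol at B3LYP-D3(BJ)/def2-SVP: this step's barrier moves by -6.8 kcal/mol between the two. The 44 steps of its class computed alike show -6.6 kcal/mol in the median for that change, eight of ten between -8.7 kcal/mol and -5.2 kcal/mol: this step lies inside that span. A next step of this class computed alike: its barrier at B3LYP/def2-SVP plus the class's median, give or take 2.1 kcal/mol, is what to expect at B3LYP-D3(BJ)/def2-SVP: it held in eight of ten or more of these steps. This step's own sum, 4.1 kcal/mol, misses its barrier at B3LYP-D3(BJ)/def2-SVP by 0.2 kcal/mol: within the allowance; taken as it is, the barrier at B3LYP/def2-SVP misses that at B3LYP-D3(BJ)/def2-SVP by 6.8 kcal/mol; this step is itself among the 44 steps counted.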